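`FC(F)(F)c1ccc(-n2cccc2[CH:3]=[O:5])cc1.[RuH2:6]<-1<-2(<-[P](CC[NH:1]1CC[P]2(C(C)C)C(C)C)(C(C)C)C(C)C)<-[C-]#[O+]`

The metal keeps its pincer on both sides of this step, and the pyrrole nitrogen keeps its trifluoromethyl aryl group. The ruthenium complex and the pyrrole aldehyde, with C3 as the carbonyl carbon and O5 as its oxygen, go in here: `FC(F)(F)c1ccc(-n2cccc2[CH:3]=[O:5])cc1.[RuH2:6]<-1<-2(<-[P](CC[NH:1]1CC[P]2(C(C)C)C(C)C)(C(C)C)C(C)C)<-[C-]#[O+]>>FC(F)(F)c1ccc(-n2cccc2[CH2:3][O-:5])cc1.[RuH+:6]<-1<-2(<-[C-]#[O+])<-[P](CC[NH:1]2CC[P]1(C(C)C)C(C)C)(C(C)C)C(C)C`. What happens here is the shift of a hydride from a pincer complex of ruthenium to a carbonyl group, as far as the ion pair. In the starting complex Ru6 bears carbon monoxide and an amine pincer with two diisopropylphosphino arms. Both geometries and energies were obtained with OrbMol v2, a neural network potential. The amine nitrogen N1 carries H1, and the metal carries H6 and a further hydride. The two drawn molecules lie together as a single complex at the start. This is one step of the cycle, from a complex taken as already formed. By the drawing, C3-H6 forms while Ru6-H6 breaks.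

The forecaster saw the drawing, the kind of step, the method and a note on the starting form, and no number. The forecaster reasoned that the hydrides sat opposite each other on the metal and weakened each other's bonds by competing for the same metal orbitals, which made H6 strongly hydridic. It judged that the carbon monoxide withdrew some density, while the phosphine arms and the amine kept the metal rich. It expected H1 to hold O5 by a hydrogen bond, fixing the aldehyde in place and easing the charge building on oxygen, and it took this as the main reason for a low barrier. It counted the substrate against the step, reasoning that the pyrrole ring fed electrons into the carbonyl and made C3 less electrophilic than in an ordinary aryl aldehyde, with the trifluoromethyl aryl group offsetting this only in part. The forecaster held that parting charges in the gas phase cost energy, but it expected the tight pair, with the alkoxide still on H1, and the loss of the strained hydride arrangement to leave the step only a little uphill. It judged the saddle point roughly central to slightly early, with Ru6-H6 stretched only in part and C3-H6 still long, and it reasoned that charge developing without any shielding ruled out a very early one.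

Now to what the calculation found. Ru6-H6 is 1.76 Å at the saddle, and C3-H6 is 1.61 Å at the saddle. The guess of 1.85 Å for Ru6-H6 in the transition structure ended up 0.09 Å too long, and on C3-H6 at the saddle point the forecaster named 1.62 Å, which is 0.01 Å too long. O5···H1 is 1.90 Å in the transition structure, and at the transition state N1-H1 reads 1.03 Å. The angle N1-H1-O5 measures 150° at the saddle point. O5-C3 is 1.25 Å in the transition structure. The angle Ru6-H6-C3 measures 143° in the transition state, and Ru6-N1 reads 2.18 Å in the transition structure. No bond lengths are given for the start and the end, as too few were checked. The step ends at an ion pair, in which O5 is held by H1 on N1. It is not drawn, but at the end H6 is still held by Ru6 as well.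

OrbMol v2 approximates ωB97M-V/def2-TZVPD, and a small network taught at that level on similar steps corrected its electronic energies. The electronic energies hold no zero-point energy, while a hydrogen moves in this step. The measure is gas-phase electronic energy, from the first minimum. The step faces an 8.3 kcal/mol barrier. Only one starting conformer and arrangement of the partners was followed. For the barrier the guess stood at 10.0 kcal/mol, 1.7 kcal/mol too high. The end lies 4.9 kcal/mol above the start. The ion pair faces a return barrier of 3.4 kcal/mol. The guess for end minus start, 3.0 kcal/mol, turned out 1.9 kcal/mol too low.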